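Student: What happens along the path of this reaction, `CC(=O)CC[N:9]1[C:2](=O)[N:3](CCC(C)=O)[C:4]1=O>>CC(=O)CC[N:9]=[C:2]=O.CC(=O)CC[N:3]=[C:4]=O`?

Tutor: Start with the bonds that have to break: N9-C4 and C2-N3. No bond between atoms that were apart has to form. Now read the left-hand side. The reactant `CC(=O)CC[N:9]1[C:2](=O)[N:3](CCC(C)=O)[C:4]1=O` holds a four-membered ring, and its atoms run in turn N9, C2, N3 and C4. N9 and N3 are the two ring nitrogens, and each carries the same open chain ending in a ketone group. C2 and C4 are the two ring carbons, and each carries a carbonyl oxygen outside the ring. The chains take part in none of the drawn bond changes. The labels N9 and C4 belong to one breaking bond, C2 and N3 to the other, and these two bonds are opposite edges of the ring. Cutting both leaves N9 joined to C2 and N3 joined to C4, so the ring gives two open fragments. Each nitrogen keeps its chain and each carbon keeps its oxygen, as the labels on the right-hand side show. N9-C2 rises to a double bond, and N3-C4 rises to a double bond as well, as drawn in `CC(=O)CC[N:9]=[C:2]=O` and `CC(=O)CC[N:3]=[C:4]=O`. The two products share the plain structure `CC(=O)CCN=C=O`, and the labels tell them apart.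

The step drawn here, read from left to right, is an uncatalysed cycloreversion of an isocyanate dimer (a 1,3-diazetidine-2,4-dione), computed in the gas phase.

We now follow the path from the reactant end to the product end. The setting, unless another is named: electronic energy, B3LYP-D3(BJ)/def2-SVP, the gas phase, with a barrier measured from the minimum at the reactant end of the path. By bond order is meant the Wiberg bond order in the IAO basis, by charge the IAO charge.

Keep your eye on N9-C4 and C2-N3 as we go: 3% into the stretch of the path in which the bonds change, the electronic energy at B3LYP-D3(BJ)/def2-SVP in the gas phase stands at 11.9 kcal/mol above the minimum at the reactant end of the path; N9-C4 is 1.41 Å long (bond order 1.00), C2-N3 is 1.53 Å long (0.89).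

Where does the transition state lie? The transition state lies at 58% of the stretch of the path in which the bonds change.

In the calculation the climb to it comes out as a 33.5 kcal/mol barrier at B3LYP-D3(BJ)/def2-SVP in the gas phase, in electronic energy, above the minimum at the reactant end of the path. Beside it stands a 33.6 kcal/mol barrier at ωB97M-V/def2-TZVP//B3LYP-D3(BJ)/def2-SVP in the gas phase, in electronic energy, above the minimum at the reactant end of the path.

How far have the bond changes come at the transition state? Judged by how far the bond changes have come at the transition state, 61% on average (under 40% early, over 60% late), the transition state is late; the per cent of the stretch says where it lies on the way, which is another measure.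

Do N9-C4 and C2-N3 change together, or one after the other? Along the path N9-C4 lags behind C2-N3. C2-N3 has made half of its change by 34% of the stretch of the path in which the bonds change, and N9-C4 has made half of its change by 68% of that stretch.

Which of the two has come further at the transition state? C2-N3 is further along than N9-C4 at the transition state. The path runs in one stage.

Now return to N9-C4 and C2-N3: 98% into the stretch of the path in which the bonds change, the electronic energy at B3LYP-D3(BJ)/def2-SVP in the gas phase stands at 23.1 kcal/mol above the minimum at the reactant end of the path; N9-C4 is 2.24 Å long (bond order 0.11), C2-N3 is 2.76 Å long (0.01).

From the point at 98% of that stretch the energy has 18.8 kcal/mol yet to fall to the minimum at the product end of the path. The calculation gives a reaction energy of 4.3 kcal/mol at B3LYP-D3(BJ)/def2-SVP in the gas phase, in electronic energy, between the minima at the two ends of the path.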